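The reaction as drawn is `c1ccc([N+:8](=[CH2:9])[O-:2])cc1.COB(OC)[C:6]#[CH:1]>>COB(OC)[C:6]1=[CH:1][O:2][N:8](c2ccccc2)[CH2:9]1`. C9 and O2 are the two ends of the nitrone `[CH2:9]=[N+:8]([O-:2])c1ccccc1`, and both are bonded to N8, which carries the phenyl ring. In the second member a cyclopropyl ring takes that place, in `[CH2:9]=[N+:8]([O-:2])C1CC1`. The alkyne `[CH:1]#[C:6]B(OC)OC` serves in both members: C6 bears the boron with its two methoxy groups, and C1 bears hydrogen. Two bonds form, C9-C6 and O2-C1, and a ring of five atoms closes. The varied group stands on N8, next to both C9 and O2.

What should that group do to the barrier? The forecaster reasoned that the phenyl ring would be conjugated with the nitrone unit and that this delocalization would be partly given up as N8 bends. It reasoned that the cyclopropyl ring would leave the nitrone more localized and freer to bend. A flat phenyl ring should also have to twist as N8 pyramidalizes, while the compact cyclopropyl ring should meet the boron-bound group on C6 at less cost. The forecaster concluded that the cyclopropyl member would have the lower barrier, by a gap of definite size.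

Now the barriers. Here the level is ωB97M-V/def2-TZVP//B3LYP-D3(BJ)/def2-SVP in the gas phase, energies are told in electronic energy and a barrier is measured from the separated molecules, save where something else is named. The blind forecast that the cyclopropyl member would have the lower barrier does not hold: the barrier in electronic energy above the separated molecules at ωB97M-V/def2-TZVP//B3LYP-D3(BJ)/def2-SVP in the gas phase for the phenyl member, 6.3 kcal/mol, is lower than that for the cyclopropyl member, 10.7 kcal/mol. As for the gap, the blind forecast of 2.0 kcal/mol for the gap by which the cyclopropyl member would lie below the other, both barriers taken in electronic energy above the separated molecules at ωB97M-V/def2-TZVP//B3LYP-D3(BJ)/def2-SVP in the gas phase, came out 6.4 kcal/mol too large. With the cyclopropyl group on N8 in place of the phenyl group, the barrier in electronic energy above the separated molecules at ωB97M-V/def2-TZVP//B3LYP-D3(BJ)/def2-SVP in the gas phase of the cyclopropyl member lies 4.4 kcal/mol above that of the phenyl member.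

What do the two transition states show? By bond order is meant the Wiberg bond order in the IAO basis, by charge the IAO charge, at B3LYP-D3(BJ)/def2-SVP. In both members the reacting atoms form a ring of five atoms at the transition state.

C9 stands next to the varied group and meets C6, the carbon that bears boron. For that bond, C9-C6 at the transition state of the cyclopropyl member, 2.23 Å, is shorter than that bond at the transition state of the phenyl member, 2.27 Å.

O2 stands next to the varied group as well, and it meets C1. O2-C1 at the transition state of the phenyl member, 1.99 Å, is longer than that bond at the transition state of the cyclopropyl member, 1.94 Å.

How evenly do the two bonds form? O2-C1 and C9-C6 are about equally far along at the transition state of the phenyl member, and at the transition state of the cyclopropyl member, O2-C1 and C9-C6 are about equally far along.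

Where on the path do the transition states stand? The transition state is early in both members.

What of the charges on the ring atoms? The two members are about the same in the charge on C9, the charge on O2, the charge on C6 and the charge on C1, all at the transition state.

At the end of the path stands the closed ring, `COB(OC)C1=CON(c2ccccc2)C1` or `COB(OC)C1=CON(C2CC2)C1`, and the reaction energy in electronic energy between the separate, relaxed molecules of the two sides at ωB97M-V/def2-TZVP//B3LYP-D3(BJ)/def2-SVP in the gas phase for the cyclopropyl member, -48.9 kcal/mol, is higher than that for the phenyl member, -51.2 kcal/mol.

Last comes the pair of barriers from the method of the geometries. The barrier in electronic energy above the separated molecules at B3LYP-D3(BJ)/def2-SVP in the gas phase for the phenyl member, 1.6 kcal/mol, is lower than that for the cyclopropyl member, 6.6 kcal/mol.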